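Two bonds have to be made in `COC(=O)[c:6]1c(=O)o[cH:4][cH:3][cH:8]1.CS[CH:2]=[CH2:7]>>COC(=O)[C@:6]12C(=O)O[C@H:4]([CH:3]=[CH:8]1)[C@@H:2](SC)[CH2:7]2`: C6-C7 and C4-C2. No bond is drawn as breaking outright, yet the rest of the framework has to be rewritten. C7-C2 drops to a single bond, C6-C8 and C3-C4 each drop to a single bond, and C8-C3 rises to a double bond. The ester group stays on C6 and the methylthio group stays on C2. C6, C7, C2, C4, C3 and C8 now make up one carbocycle, and the lactone unit spans C6 and C4 as a bridge.

The step drawn here, read from left to right, is a Diels-Alder reaction of a 2-pyrone with an alkene.

What, then, is the barrier of this step? The saddle point is one structure, but a barrier is a difference, and a difference needs a zero, a method and a surrounding medium. Each of these choices is an open question here.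

What follows is electronic energy at ωB97M-V/def2-TZVP on geometries from B3LYP-D3(BJ)/def2-SVP in the gas phase wherever nothing else is named, with each barrier counted from the separated molecules. On that footing the step faces a 21.3 kcal/mol barrier in electronic energy above the separated molecules at ωB97M-V/def2-TZVP//B3LYP-D3(BJ)/def2-SVP in the gas phase.

Is the pair of separated molecules the only place to start from? The two molecules also form a complex, and that minimum offers a second zero. Counted from there, the same saddle point carries a 28.4 kcal/mol barrier in electronic energy above the complex of the two partners at ωB97M-V/def2-TZVP//B3LYP-D3(BJ)/def2-SVP in the gas phase.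

How far apart do the two zeros lie with the method that produced the geometries? Counted from the complex of the two partners the barrier in electronic energy at B3LYP-D3(BJ)/def2-SVP in the gas phase is 9.4 kcal/mol higher than counted from the separated molecules. Keep basis-set superposition in mind: with a double-zeta basis, partners that sit close use each other's basis functions, so the complex and the saddle point both come out a few kcal/mol too low relative to the separated molecules.

Now keep every structure fixed and exchange the method alone. What happens to the barrier then? The barrier in electronic energy above the separated molecules in the gas phase, always with the saddle point and the minima on both sides as optimised at B3LYP-D3(BJ)/def2-SVP, comes to 16.6 kcal/mol at B3LYP-D3(BJ)/def2-SVP, 18.2 kcal/mol at M06-2X/6-311+G(d,p), 13.7 kcal/mol at PBE0-D3(BJ)/def2-SVP and 21.3 kcal/mol at ωB97M-V/def2-TZVP. Taking the method of the geometries as the reference, going from B3LYP-D3(BJ)/def2-SVP to M06-2X/6-311+G(d,p)//B3LYP-D3(BJ)/def2-SVP, in electronic energy in the gas phase, raises the barrier, counted from the separated molecules, by 1.6 kcal/mol. With the same reference, going from B3LYP-D3(BJ)/def2-SVP to PBE0-D3(BJ)/def2-SVP//B3LYP-D3(BJ)/def2-SVP, in electronic energy in the gas phase, lowers the barrier, counted from the separated molecules, by 2.9 kcal/mol.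

What does a surrounding continuum do to the number? Going from the gas phase to a conductor-like polarizable continuum model of acetonitrile at B3LYP-D3(BJ)/def2-SVP, in electronic energy, raises the barrier, counted from the separated molecules, by 1.6 kcal/mol. Next, going from the gas phase to the SMD (solvation model based on density) continuum model of acetonitrile at B3LYP-D3(BJ)/def2-SVP, in electronic energy, moves the barrier, counted from the separated molecules, by 0.9 kcal/mol, which counts as about the same. For the other solvent, going from the gas phase to a conductor-like polarizable continuum model of toluene at B3LYP-D3(BJ)/def2-SVP, in electronic energy, moves the barrier, counted from the separated molecules, by 0.9 kcal/mol, which counts as about the same. Finally, going from the gas phase to the SMD (solvation model based on density) continuum model of toluene at B3LYP-D3(BJ)/def2-SVP, in electronic energy, moves the barrier, counted from the separated molecules, by 0.7 kcal/mol, which counts as about the same.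

Where does the step lead, once both new bonds stand in `COC(=O)[C@@]12C=C[C@@H](OC1=O)[C@@H](SC)C2`? The step shows a reaction energy of -22.3 kcal/mol in electronic energy between the minima at the two ends of the path at ωB97M-V/def2-TZVP//B3LYP-D3(BJ)/def2-SVP in the gas phase. The path also shows a reaction energy of -14.9 kcal/mol in electronic energy between the minima at the two ends of the path at B3LYP-D3(BJ)/def2-SVP in the gas phase.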